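`C=C/[CH:5]=[CH:9]\[CH:3]=[CH:4]/[CH2:2]C(N)=O>>C=C[CH2:5]/[CH:9]=[CH:3]\[CH:4]=[CH:2]\C(N)=O`

`C=C/[CH:5]=[CH:9]\[CH:3]=[CH:4]/[CH2:2]c1ccoc1>>C=C[CH2:5]/[CH:9]=[CH:3]\[CH:4]=[CH:2]\c1ccoc1`

As drawn, from left to right, either reaction is a [1,5]-sigmatropic hydrogen shift.

The carbamoyl member and the 3-furyl member share the same reacting chain, and the labels run along it in the same way. Each reactant is an open-chain conjugated triene: a terminal vinyl group stands on C5, double bonds lie at C5-C9 and C3-C4, a single bond joins C9 to C3, and C4 is singly bonded to the saturated carbon C2, which carries H2. In both reactions the H2-C5 bond forms and the H2-C2 bond breaks. In the same step C2-C4 and C3-C9 each rise to a double bond, while C4-C3 and C9-C5 each drop to a single bond. The one group that differs stands on C2, directly on the atom that loses H2 and ends up doubly bonded to C4. In the carbamoyl member this group is a carbonyl carbon bearing an amino group. In the 3-furyl member it is a furan ring attached through a ring carbon. That ring has five atoms, one of them oxygen. Each product is a conjugated diene spanning C9 to C2, with the group at its C2 end, and C5 is now a saturated carbon that carries the former H2 and the vinyl group.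

Which barrier is the lower is said only for gaps over 1.0 kcal/mol; every barrier below is an electronic energy at B3LYP-D3(BJ)/def2-SVP; both media use one set of geometries, optimised in the gas phase; the zero of both barriers is the reactant at its lowest located minimum.

For the carbamoyl member the barrier in the gas phase is 37.6 kcal/mol, for the 3-furyl member it is 36.4 kcal/mol, a gap of 1.2 kcal/mol with the 3-furyl member as the lower.

The barriers in a conductor-like polarizable continuum model of toluene are 37.7 kcal/mol for the carbamoyl member and 36.9 kcal/mol for the 3-furyl member: the two lie 0.8 kcal/mol apart, too close to call.

From the gas phase to the conductor-like model of toluene the carbamoyl member's barrier moves by +0.1 kcal/mol and the 3-furyl member's by +0.5 kcal/mol: the gap (the 3-furyl member's barrier less the carbamoyl member's) goes from -1.2 kcal/mol to -0.8 kcal/mol and so moves by 0.4 kcal/mol.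

With 243 pairs of 139 reactions of this class counted, the same change of medium moves a barrier by 0.3 kcal/mol in the median and a pair's gap by 0.1 kcal/mol, sizes without sign; eight of ten gaps move by 0.2 kcal/mol or less; 113 of the pairs have a gap that is called in the gas phase: in the conductor-like model of toluene the order is kept in 109 of these, turned round in none and too close to call in 4; the class's count takes in this pair too.

Where a further pair of the class comes in, the gap in the conductor-like model of toluene is estimated as the gap in the gas phase, plus or minus 0.2 kcal/mol in eight cases of ten; against a gap's 0.1 kcal/mol, a barrier's own median move is 0.3 kcal/mol: twice as much or more; these numbers are on the change of medium alone, not on how true the continuum model is.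

The gap of this pair moves by 0.4 kcal/mol, which lies beyond the 0.2 kcal/mol that covers eight cases of ten; the pair's order, called in the gas phase, comes too close to call in the conductor-like model of toluene.

How often such an estimate holds was counted on some computed cases of the class; for further cases it may hold less often.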